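The bonds to be made and broken stand in the reaction as drawn: `COC(=O)[c:8]1c(=O)o[cH:6][cH:3][cH:9]1.C[C:7](F)=[CH2:4]>>COC(=O)[C@@:8]12C(=O)O[C@@H:6]([CH:3]=[CH:9]1)[CH2:4][C@@:7]2(C)F`. Two bonds form: C8-C7 forms and C6-C4 forms. No bond breaks. As drawn, from left to right, this step is a Diels-Alder reaction of a 2-pyrone with an alkene.

What are the two molecules? The pyrone `COC(=O)c1cccoc1=O` is a ring of six atoms, five carbons and one oxygen. A carbonyl group stands in the ring beside that oxygen, and an ester group sits on the ring carbon next to that carbonyl group. The alkene `[CH2:4]=[C:7](C)F` holds three carbons, one fluorine and a single double bond, C7-C4.

Which ring atoms react? The ring carbons C8, C9, C3 and C6 run in a line, with double bonds drawn between C8 and C9 and between C3 and C6. The two ends of that line, C8 and C6, are the atoms that take up the alkene. Between them, on the other side of the ring, lie the carbonyl carbon and the ring oxygen.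

What becomes of the drawn double bonds? C7-C4 drops to a single bond. In the ring, C8-C9 drops to a single bond and C3-C6 drops to a single bond, while C9-C3 rises to a double bond.

What do the reacting atoms bear? C8 carries the ester group and is bonded to the ring carbonyl carbon, and it has no hydrogen. C6 carries one hydrogen and is bonded to the ring oxygen. C7 carries the fluorine and a methyl group, and it too has no hydrogen. C4 is a methylene end with two hydrogens. The new bond C8-C7 thus joins two carbons that bear no hydrogen, and the new bond C6-C4 joins two carbons that do. C9 and C3, next to the reacting ring atoms, carry one hydrogen each.

What does the product look like? In `COC(=O)[C@@:8]12[CH:9]=[CH:3][C@@H:6]([CH2:4][C@@:7]1(C)F)OC2=O`, C8 and C6 are bridgeheads linked by three bridges of two atoms each: C9 and C3 with their double bond, the carbonyl carbon and the ring oxygen, and C7 and C4. The fluorine and the methyl group stay on C7, next to the ester group on C8.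

How far a bond has come means the share that it has made of its change in Wiberg bond order between the path's two ends; energies are electronic, at B3LYP-D3(BJ)/def2-SVP, in the gas phase, counted from the complex of the two partners. The step has a barrier of 24.5 kcal/mol and a reaction energy of -14.0 kcal/mol. The saddle point in numbers: C8-C7 2.59 Å (bond order 0.22) and C6-C4 1.95 Å (bond order 0.52). At the saddle point the two forming bonds have come 38% of their way on the mean; its class, 181 steps computed alike, has a median of 40%, with eight of ten from 37% to 43%: this step lies at the lower edge of that span, within a point of its end. Up to a reaction energy of -14.4 kcal/mol, their median, these steps make up the more downhill half, with saddle points at a median of 40%; the other half at 41%: within a point of each other: in this class the two halves do not part; this step is of the less downhill half. Its class beside two others computed alike, in the order of their median reaction energies; each gives that median and the median of how far the bonds have come at the saddle points: a 1,3-dipolar cycloaddition of a nitrile oxide to a nitrile, 69 steps: -52.6 kcal/mol, 21%; this step's class, 181 steps: -14.4 kcal/mol, 40%; a 1,3-dipolar cycloaddition of a nitrone to a carbonyl group, 35 steps: -6.6 kcal/mol, 47%. In this step's class the bonds have come within 3 points of the class's median in eight of ten or more of the steps: so much to allow for on a next step of the class. With the geometries unchanged, a better level, ωB97M-V/def2-TZVP, gives this step a reaction energy of -22.1 kcal/mol. At ωB97M-V/def2-TZVP the median reaction energy for this step's class would be about -21 kcal/mol in place of -14.4 kcal/mol.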